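`C/[CH:4]=[CH:8]/[CH2:9][SiH3:2]>>C[C@H:4]([CH:8]=[CH2:9])[SiH3:2]`

`FC(F)(F)c1ccc(/[CH:4]=[CH:8]/[CH2:9][SiH3:2])cc1>>FC(F)(F)c1ccc([C@@H:4]([CH:8]=[CH2:9])[SiH3:2])cc1`

Read from left to right, both reactions drawn here are of one class: each is a 1,3-silyl shift of an allylsilane.

The methyl member and the 4-(trifluoromethyl)phenyl member share one reacting framework: a three-carbon chain, C4, C8 and C9, and a silyl group whose silicon atom, Si2, carries three hydrogens. In each reactant, C4 and C8 are joined by a trans double bond, and Si2 is attached to the methylene carbon C9. The same change takes place in both reactions: Si2-C4 forms and Si2-C9 breaks, so the silyl group passes from one end of the chain to the other. C8-C4 drops to a single bond and C9-C8 rises to a double bond. The one group that differs is attached directly to C4, an atom that gains a bond. In the methyl member it is a methyl group; in the 4-(trifluoromethyl)phenyl member it is a benzene ring bearing a trifluoromethyl group para to the point of attachment. Each product is again an allylsilane, with a terminal double bond between C8 and C9. Its C4 is a stereocentre carrying one hydrogen, the silyl group, C8 and the varied group.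

All barriers here come from one level, B3LYP-D3(BJ)/def2-SVP, in the gas phase; no structure is optimised anew for the other kind of energy: geometries and harmonic frequencies are those of B3LYP-D3(BJ)/def2-SVP; gaps of 1.0 kcal/mol or less are left uncalled; for either member a barrier is the height above the reactant at its lowest located minimum; the free energies are for 298.15 K, each molecule taken as an ideal gas at 1 atm.

In electronic energy, the methyl member has a barrier of 51.0 kcal/mol and the 4-(trifluoromethyl)phenyl member one of 47.5 kcal/mol: the two lie 3.5 kcal/mol apart, and the 4-(trifluoromethyl)phenyl member has the lower barrier.

In free energy one finds a barrier of 50.9 kcal/mol for the methyl member and of 48.1 kcal/mol for the 4-(trifluoromethyl)phenyl member: the two lie 2.8 kcal/mol apart, and the 4-(trifluoromethyl)phenyl member has the lower barrier.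

The change from electronic energy to free energy moves the methyl member's barrier by -0.1 kcal/mol and the 4-(trifluoromethyl)phenyl member's by +0.6 kcal/mol; the 4-(trifluoromethyl)phenyl member's barrier less the methyl member's makes a gap of -3.5 kcal/mol before the change and of -2.8 kcal/mol after, a move of 0.7 kcal/mol.

Among 245 counted pairs that 186 reactions of the class form, a gap moves by 0.3 kcal/mol in the median where a barrier moves by 0.4 kcal/mol (sizes alone), and by 0.6 kcal/mol or less in eight pairs of ten; counted over the 158 pairs whose gap is called in electronic energy: the same order in free energy in 145, the other order in none, too close to call in 13; this pair is among those counted.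

As for a further pair of this class, the estimate of the gap in free energy is the gap in electronic energy, to within 0.6 kcal/mol in eight cases of ten; against a gap's 0.3 kcal/mol, a barrier's own median move is 0.4 kcal/mol: more, but not twice as much; these numbers leave aside how near the harmonic treatment comes to the truth.

This pair's gap moves by 0.7 kcal/mol, beyond the 0.6 kcal/mol that eight of ten keep; the order of the two holds, with the 4-(trifluoromethyl)phenyl member the lower in electronic energy as in free energy.

How often such an estimate holds was counted on some computed cases of the class; for further cases it may hold less often.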